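`Fc1c(F)c(F)c([C:7]#[C:5][CH2:8][B:3]2OCCO2)c(F)c1F.[CH2:1]=[O:2]>>Fc1c(F)c(F)c([C:7](=[C:5]=[CH2:8])[CH2:1][O:2][B:3]2OCCO2)c(F)c1F`

`c1cc([C:7]#[C:5][CH2:8][B:3]2OCCO2)ccn1.[CH2:1]=[O:2]>>c1cc([C:7](=[C:5]=[CH2:8])[CH2:1][O:2][B:3]2OCCO2)ccn1`

One class holds both reactions shown: taken from left to right as drawn, either one is a propargylboration of an aldehyde, in which the far end of the triple bond takes the carbonyl carbon over a ring of six.

Single change between the two reactions: the group on C7 is a pentafluorophenyl ring in the pentafluorophenyl member and a 4-pyridyl ring in the 4-pyridyl member. The pentafluorophenyl ring carries a fluorine on every ring carbon but the one bonded to C7. The 4-pyridyl ring has its nitrogen opposite the carbon bonded to C7 and a hydrogen on each of the other four carbons.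

Left-hand side, both members: two separate molecules. One is an alkyne, C7 triple-bonded to C5, with C5 bonded to the methylene C8 and C8 bonded to B3, the boron of a ring of five atoms that also holds two oxygens and two carbons. The other is formaldehyde, C1 double-bonded to O2. Right-hand side, both members: one molecule, an allene with the chain C8, C5, C7, where the methylene C1 on C7 is bonded to O2 and O2 to B3.

New on the right: C7-C1 and B3-O2, two bonds that form. Gone: C8-B3, which breaks. C5-C8 rises to a double bond, C7-C5 goes from triple to double, and O2-C1 drops to a single bond.

The group sits on C7 on both sides, so directly on an atom whose bonds change. On the left, C5 is the chain neighbour of C7, with C8 two bonds from C7 and B3 three. On the right, C7 has C5 and C1 as neighbours, with O2 two bonds from C7 and B3 three.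

The four reaction energies are electronic energies, computed for the gas phase; the same structures, those optimised at B3LYP-D3(BJ)/def2-SVP, are used at both levels; for both members the reaction energy is taken between the separate, relaxed molecules of the two sides, right-hand side less left-hand side; which member has the lower, that is the more negative, reaction energy is said only for differences above 1.0 kcal/mol.

At M06-2X/def2-TZVP the reaction energy of the pentafluorophenyl member is -46.2 kcal/mol and that of the 4-pyridyl member -47.6 kcal/mol; the difference comes to 1.4 kcal/mol, and the lower value belongs to the 4-pyridyl member.

For the reaction energy at ωB97M-V/def2-TZVP the calculation returns -45.1 kcal/mol for the pentafluorophenyl member and -45.8 kcal/mol for the 4-pyridyl member; with a difference of 0.7 kcal/mol no lower member is named.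

The 4-pyridyl member's reaction energy less the pentafluorophenyl member's equals the energy of an exchange on paper, in which the 4-pyridyl member's reaction runs forwards and the pentafluorophenyl member's backwards.

From M06-2X/def2-TZVP to ωB97M-V/def2-TZVP, +1.1 kcal/mol is the shift of the pentafluorophenyl member's reaction energy and +1.8 kcal/mol that of the 4-pyridyl member's; that takes the difference from -1.4 kcal/mol to -0.7 kcal/mol: a change of 0.7 kcal/mol.

For 37 counted pairs from 41 reactions of the class, this change of level shifts a reaction energy by 1.7 kcal/mol and the difference within a pair by 0.5 kcal/mol, median sizes; in eight pairs out of ten the difference changes by at most 0.7 kcal/mol; of 30 pairs with a lower member at M06-2X/def2-TZVP, that member is still the lower at ωB97M-V/def2-TZVP in 25, the other one in none, and the call is too close in 5; this pair was itself counted for the class.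

Given a further pair from this class, the difference at M06-2X/def2-TZVP serves as the estimate at ωB97M-V/def2-TZVP, to within 0.7 kcal/mol eight times out of ten; the lower member stays the lower in 25 of 30 pairs that can be ranked; for a single reaction energy the median shift is 1.7 kcal/mol: at least twice a difference's 0.5 kcal/mol; whether either level is right in itself, these counts do not say.

Carried over unchanged, this pair's difference would be off by 0.7 kcal/mol, within the 0.7 kcal/mol allowed; the ranking that can be given at M06-2X/def2-TZVP, with the 4-pyridyl member lower, is too close to call at ωB97M-V/def2-TZVP.

How often such an estimate holds was counted on some computed cases of the class; for further cases it may hold less often.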